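`C=C/[CH:7]=[N+:3](/C)[CH2-:2].C[C:6]#[C:8]CO>>C=C[C@@H:7]1[N:3](C)[CH2:2][C:6](C)=[C:8]1CO`

`C=C/[CH:7]=[N+:3](/C)[CH2-:2].C[C:6]#[C:8]C(F)(F)F>>C=C[C@H:7]1[N:3](C)[CH2:2][C:6](C)=[C:8]1C(F)(F)F`

The pair shown is made of two reactions of a single class: each time, from left to right as drawn, a 1,3-dipolar cycloaddition of an azomethine ylide to an alkyne.

In the hydroxymethyl member and the trifluoromethyl member alike, the left-hand side holds the same azomethine ylide. Its C7 bears a vinyl group and is double-bonded to N3, and N3 carries a methyl group and the methylene end C2. N3 has a formal positive charge and C2 a formal negative charge. Beside the ylide stands an alkyne with the triple bond C6-C8 and a methyl group on C6. The right-hand side of each reaction is a single molecule with a ring of five atoms: N3, C2, C6, C8 and C7. Two bonds form, C7-C8 and C2-C6, and they close this ring. C7-N3 drops to a single bond and C8-C6 drops to a double bond. No bond is lost outright, and the formal charges on N3 and C2 are gone. The one group that is changed stands on C8: a hydroxymethyl group in the hydroxymethyl member, a trifluoromethyl group in the trifluoromethyl member. On the left-hand side it is attached to C8 as an alkyne carbon, on the right-hand side to C8 as a ring carbon: on each side, directly on an atom whose bonds change.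

Only the kind of energy changes; level and medium stay B3LYP-D3(BJ)/def2-SVP and the gas phase; a difference of 1.0 kcal/mol or less is too close to call; above that, the lower reaction energy is the more negative or less positive one; the four numbers rest on the structures optimised at B3LYP-D3(BJ)/def2-SVP, on which the harmonic frequencies are computed at the same level; both reaction energies are defined alike: the difference between the separate, relaxed molecules of the two sides, with the left-hand side subtracted; a molecule's zero-point-corrected energy takes in, beside the electronic energy, the energy that its harmonic vibrations keep at absolute zero.

Taken in electronic energy, the reaction energy is -77.8 kcal/mol in the hydroxymethyl member's case and -81.1 kcal/mol in the trifluoromethyl member's; the difference comes to 3.3 kcal/mol, and the lower value belongs to the trifluoromethyl member.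

The hydroxymethyl member has a reaction energy of -72.8 kcal/mol in the zero-point-corrected energy, the trifluoromethyl member one of -76.4 kcal/mol; the two differ by 3.6 kcal/mol, with the trifluoromethyl member the lower.

Run the trifluoromethyl member's reaction forwards and the hydroxymethyl member's backwards, on paper: the energy of that exchange is the trifluoromethyl member's reaction energy less the hydroxymethyl member's.

Between electronic energy and the zero-point-corrected energy the shifts in reaction energy are +5.0 kcal/mol for the hydroxymethyl member, +4.7 kcal/mol for the trifluoromethyl member: the difference goes from -3.3 kcal/mol to -3.6 kcal/mol, a change of 0.3 kcal/mol.

The count for this class covers 876 pairs built from 582 reactions: the median sizes are 4.7 kcal/mol for the shift of a reaction energy and 0.3 kcal/mol for the change of a difference; in eight pairs out of ten the change stays at 0.7 kcal/mol or less; of 763 pairs with a lower member in electronic energy, that member is still the lower in the zero-point-corrected energy in 748, the other one in none, and the call is too close in 15; this pair was itself counted for the class.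

If a pair is a new one of this class, estimate the difference in the zero-point-corrected energy by the one in electronic energy; eight times out of ten the two lie within 0.7 kcal/mol; in 748 of the 763 ranked pairs the lower member stays the same; a difference changes by 0.3 kcal/mol in the median, a reaction energy on its own shifts by 4.7 kcal/mol: at least twice as much; what is measured is the change of the kind of energy, not the error of the harmonic treatment.

This pair's own difference changes by 0.3 kcal/mol between the two settings, within the rule's 0.7 kcal/mol; the ranking is the same both times: the trifluoromethyl member lies lower in electronic energy and in the zero-point-corrected energy.

How often such an estimate holds was counted on some computed cases of the class; for further cases it may hold less often.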